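What the forecaster could see was the structures of the two sides, the bonds that change, the level and the medium; what it could not see was any number of the calculation. The step as drawn is `CC(=O)N[C@H]1C[C@@H:6]2[CH:9]=[CH:8][C@H:7]1[N:1]=[N:2]2>>CC(=O)N[C@H]1C[CH:6]=[CH:9][CH:8]=[CH:7]1.[N:2]#[N:1]`. As drawn, from left to right, this step is a retro-Diels-Alder loss of dinitrogen from the bicyclic adduct of an azine and an alkene.

The drawn reactant has two bridgehead carbons, C6 and C7, and three bridges join them. One bridge is the pair N2 and N1, joined by a double bond. A second is the pair C9 and C8, also joined by a double bond. The third consists of a methylene group on C6 and, next to C7, the carbon that bears the acetamido group. Taken without the nitrogen bridge, the carbons form a six-membered ring, and this ring stays whole through the step. C6-N2 and N1-C7 break, and these are the only two bonds lost outright. In the drawn product, C6-C9 rises to a double bond, C7-C8 rises to a double bond and C8-C9 drops to a single bond. The two nitrogen atoms leave as dinitrogen, with a triple bond between them.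

The forecaster pictured both bonds breaking in the same event. It reasoned that dinitrogen should be an exceptionally stable fragment to lose. It also expected the new conjugated diene to push the step strongly downhill. From this the forecaster inferred an early transition state. The breaking bonds should stay short of the large separations of a late fragmentation, with the nitrogen fragment effectively free soon after the stretch began. The forecaster also expected a slight difference between the two lengths. It reasoned that the ring is unsymmetrical and that the amide nitrogen should lend some electron density near C7, so N1-C7 should be slightly longer than C6-N2 at the saddle; the second premise is mistaken, as that nitrogen is separated from C7 by a saturated carbon and withdraws density inductively. For the barrier, the forecaster judged nitrogen bridges of this kind to be very labile. It reasoned that they should decompose near room temperature and that this lability should fix the height of the barrier.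

Now the calculation. Unless something else is named, an energy here is a free energy (harmonic, 1 M) at ωB97M-V/def2-TZVP on geometries from B3LYP-D3(BJ)/def2-SVP in the gas phase, and a barrier is counted from the reactant at its lowest located minimum. The whole step comes with a reaction energy in free energy (harmonic, 1 M) between the separate, relaxed molecules of the two sides at ωB97M-V/def2-TZVP//B3LYP-D3(BJ)/def2-SVP in the gas phase that comes to -50.8 kcal/mol. The climb to the saddle point comes out as an 8.4 kcal/mol barrier in free energy (harmonic, 1 M) above the reactant at its lowest located minimum at ωB97M-V/def2-TZVP//B3LYP-D3(BJ)/def2-SVP in the gas phase. The blind forecast of 19.0 kcal/mol for the barrier in free energy (harmonic, 1 M) above the reactant at its lowest located minimum at ωB97M-V/def2-TZVP//B3LYP-D3(BJ)/def2-SVP in the gas phase came out 10.6 kcal/mol too high.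

The saddle point itself has a single imaginary frequency of 504i cm-1, and along the path the bonds change in one stage. Its geometry can be read against the starting structure, which has C6-N2 measuring 1.52 Å at the reactant end of the path and N1-C7 measuring 1.52 Å. The optimised transition state has C6-N2 measuring 1.80 Å at the transition state. The forecast of 2.03 Å for C6-N2 came out 0.23 Å too long. The bond on the other bridgehead shows N1-C7 measuring 1.83 Å. The forecast of 2.10 Å for N1-C7 came out 0.27 Å too long. In the motion across the saddle, C6-N2 makes up 49% of the stretching of the two breaking bonds in the imaginary mode, and N1-C7 makes up 51% of the stretching of the two breaking bonds in the imaginary mode.

The electronic side of the same structure comes next. Bond orders are Wiberg bond orders in the IAO basis and charges are IAO charges, at B3LYP-D3(BJ)/def2-SVP. The bond order of C6-N2 at the transition state, 0.61, and that of N1-C7, 0.59, are about the same. The nitrogen pair at this point has a bond order of 2.30 for N2-N1 at the transition state. Within the carbon ring, the calculation has a bond order of 1.23 for C6-C9, a bond order of 1.25 for C7-C8 and a bond order of 1.60 for C8-C9.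

How far along the path does the saddle lie? C6-N2 has made 35% of its change in bond order, and N1-C7 has made 37% of its change in bond order. N1-C7 and C6-N2 are about equally far along at the transition state. Averaged over the pair, the two breaking bonds have made 36% of their change in bond order on average at the transition state. The blind forecast that the transition state would be early holds: this is an early transition state.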